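Two bonds are at stake in `COC(OC)[C@H:7]([CH:6]=[CH2:1])[N+:2](C)(C)[O-:5]>>COC(OC)/[CH:7]=[CH:6]\[CH2:1][O:5][N:2](C)C`: C1-O5 forms and C7-N2 breaks. I read two more changes off the drawing. C6-C7 rises to a double bond. C1-C6 drops to a single bond. O5 stays bound to N2 throughout, so the nitrogen-oxygen unit moves from C7 to C1, across a chain of three carbons.

Now the one change. That drawing is the dimethoxymethyl member, with reactant `[CH2:1]=[CH:6][C@@H:7](C(OC)OC)[N+:2](C)(C)[O-:5]`. The ethoxycarbonyl member starts from `[CH2:1]=[CH:6][C@@H:7](C(=O)OCC)[N+:2](C)(C)[O-:5]`. The two methyl groups on N2 are identical in both, and so is the vinyl end, C1 and C6. The dimethoxymethyl group joins C7 through a carbon bearing two methoxy groups. The ethoxycarbonyl group joins C7 through a carbonyl carbon. Either way, the varied group sits directly on C7, an atom that loses a bond in this step.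

I have two questions. What does the swap do to the barrier? What does it do to the two bonds at the transition state?

I start with the energy, and one convention comes before any number: unless something else is named, an energy here is an electronic energy at ωB97M-V/def2-TZVP on geometries from B3LYP-D3(BJ)/def2-SVP in the gas phase and a barrier is counted from the reactant at its lowest located minimum. In the calculation, going from the dimethoxymethyl member to the ethoxycarbonyl member lowers the barrier in electronic energy above the reactant at its lowest located minimum at ωB97M-V/def2-TZVP//B3LYP-D3(BJ)/def2-SVP in the gas phase by 11.9 kcal/mol, from 26.9 kcal/mol to 15.0 kcal/mol. I note that and move on to the bonds.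

For these, by bond order is meant the Wiberg bond order in the IAO basis, at B3LYP-D3(BJ)/def2-SVP. The group stands on C7. My next bond is therefore C7-N2. How far along is it at each transition state?

The share of its change in bond order that C7-N2 has made at the transition state of the ethoxycarbonyl member, 36%, is smaller than that at the transition state of the dimethoxymethyl member, 62%.

Now I go to the other end of the chain, where O5 meets C1. How far has that bond come?

The share of its change in bond order that C1-O5 has made at the transition state of the ethoxycarbonyl member, 7%, is smaller than that at the transition state of the dimethoxymethyl member, 26%.

Which of the two bonds is further along within each member? At the transition state of the dimethoxymethyl member, C7-N2 is further along than C1-O5, and at the transition state of the ethoxycarbonyl member, C7-N2 is further along than C1-O5.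

I put both bonds into one figure: the mean share of their change in bond order that the two forming and breaking bonds have made at the transition state of the ethoxycarbonyl member, 22%, is smaller than that at the transition state of the dimethoxymethyl member, 44%. Where does each transition state stand on the path? The transition state of the dimethoxymethyl member is central, and the transition state of the ethoxycarbonyl member is early.

How evenly do the two bonds change? The synchronicity at the transition state of the ethoxycarbonyl member, 0.34, is smaller than that at the transition state of the dimethoxymethyl member, 0.59.

Where does the step end? I look at the products, each with its new double bond and its oxygen on C1. The reaction energy in electronic energy between the reactant and the product, each at its lowest located minimum at ωB97M-V/def2-TZVP//B3LYP-D3(BJ)/def2-SVP in the gas phase for the dimethoxymethyl member, -12.2 kcal/mol, is higher than that for the ethoxycarbonyl member, -15.4 kcal/mol.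

I take one further look at the two barriers, on the geometries' own footing. The barrier in electronic energy above the reactant at its lowest located minimum at B3LYP-D3(BJ)/def2-SVP in the gas phase for the ethoxycarbonyl member, 6.7 kcal/mol, is lower than that for the dimethoxymethyl member, 15.8 kcal/mol.

Does the barrier go with how far C1-O5 has come at the transition state?

In this pair the lower barrier in electronic energy above the reactant at its lowest located minimum at ωB97M-V/def2-TZVP//B3LYP-D3(BJ)/def2-SVP in the gas phase goes with the smaller share of its change in bond order that C1-O5 has made at the transition state.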